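The question is how high the barrier of the step `COc1ccc([CH:4]=[N+:9]=[N-:6])cc1.C[C:2]#[C:7]C(F)F>>COc1ccc([C@@H:4]2[N:9]=[N:6][C:7](C(F)F)=[C:2]2C)cc1` stands, how long the forming bonds C4-C2 and N6-C7 are at the transition state, and where on the path that transition state lies.

Looking at the structures, the forecaster reasoned that the para-methoxyphenyl ring on the diazo carbon would push electron density into the dipole and raise its filled frontier orbital. The step drawn here, read from left to right, is a 1,3-dipolar cycloaddition of a diazo compound to an alkyne. Partner A is `COc1ccc([CH:4]=[N+:9]=[N-:6])cc1`, which bears C4, N6 and N9, and partner B is `C[C:2]#[C:7]C(F)F`, which bears C2 and C7. In the drawing, C4 is joined to N9 and N9 to N6, while C2 and C7 share the triple bond, with a methyl group on C2 and a difluoromethyl group on C7. Two bonds form, C4-C2 and N6-C7, and C4, N9, N6, C7 and C2 end up in one ring. In the product C4-N9 is a single bond, while N9-N6 and C2-C7 are double bonds.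

The forecaster argued that partner A would be the nucleophilic partner. It reasoned that the difluoromethyl group would pull density out and lower the empty frontier orbital of the triple bond. The forecaster expected C4-C2 to be well advanced at the transition state and N6-C7 to lag, because the terminal nitrogen would be the less nucleophilic end. The forecaster judged that a step of this pairing should be fairly facile. Bending the dipole and pulling the alkyne out of linearity should add some cost. The forecaster concluded that a strongly exothermic step should have an early transition state with both forming bonds still long. C4-C2 would be the shorter of the two, and N6-C7 would be noticeably longer.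

Now to the calculation. The path has a single stage. The frontier orbitals of the separate partners come first. Partner A has the HOMO of partner A at -5.2 eV at B3LYP-D3(BJ)/def2-SVP and the LUMO of partner A at -1.5 eV at B3LYP-D3(BJ)/def2-SVP. Partner B has the HOMO of partner B at -7.8 eV at B3LYP-D3(BJ)/def2-SVP and the LUMO of partner B at 0.2 eV at B3LYP-D3(BJ)/def2-SVP. The gap from the HOMO of partner A to the LUMO of partner B at B3LYP-D3(BJ)/def2-SVP, 5.5 eV, is smaller than the gap from the HOMO of partner B to the LUMO of partner A at B3LYP-D3(BJ)/def2-SVP, 6.3 eV.

The energies are next. Energies are given in electronic energy at ωB97M-V/def2-TZVP//B3LYP-D3(BJ)/def2-SVP in the gas phase and a barrier is counted from the complex of the two partners, unless something else is named. For the whole step the calculation has a reaction energy that comes to -49.3 kcal/mol in electronic energy between the minima at the two ends of the path at ωB97M-V/def2-TZVP//B3LYP-D3(BJ)/def2-SVP in the gas phase. Getting over the saddle point takes a barrier that comes to 20.4 kcal/mol in electronic energy above the complex of the two partners at ωB97M-V/def2-TZVP//B3LYP-D3(BJ)/def2-SVP in the gas phase. The blind forecast of 13.0 kcal/mol for the barrier in electronic energy above the complex of the two partners at ωB97M-V/def2-TZVP//B3LYP-D3(BJ)/def2-SVP in the gas phase came out 7.4 kcal/mol too low.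

Then the geometry of that saddle point. The optimised structure has a C4-C2 distance of 2.27 Å at the transition state. The forecast of 2.27 Å for C4-C2 came out exactly right, which counts as a hit. At the other new bond stands an N6-C7 distance of 2.27 Å. The forecast of 2.58 Å for N6-C7 came out 0.31 Å too long. For comparison, the finished ring has a C4-C2 distance of 1.51 Å at the product end of the path and an N6-C7 distance of 1.43 Å.

What remains is the position of the transition state on the path. The charges are IAO charges and the bond orders are of Wiberg's kind, in the IAO basis, at B3LYP-D3(BJ)/def2-SVP. The bond order of C4-C2 at the transition state, 0.29, and that of N6-C7, 0.26, are about the same. The bonds that the partners bring along stand at a bond order of 1.26 for C4-N9 at the transition state, a bond order of 2.48 for C2-C7 and a bond order of 2.28 for N9-N6. Charge moves between the partners as well: partner A has given up 0.12 e of charge at the transition state, and partner B has taken up 0.12 e of charge at the transition state. In terms of progress, C4-C2 has made 29% of its change in bond order at the transition state, and N6-C7 has made 23% of its change in bond order. On average the two forming bonds stand at 26% of their change in bond order. The blind forecast that the transition state would be early holds: this is an early transition state.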